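A: Read the two reactants as drawn. The hydroxy member is `C=C([C:2](N)=[O:8])[CH:5](O)[OH:6]` and the hydrogen member is `C=C([C:2](N)=[O:8])[CH2:5][OH:6]`. In both, an alkene carbon carries the amide carbon C2 on one side and C5 on the other. C5 bears H5 and the hydroxyl oxygen O6, and O6 bears H6.

B: Where does the one change sit?

A: Directly on C5, an atom that gives up a bond. One member has a second hydroxy group there, the other a hydrogen. Nothing on the amide side differs.

B: And the bonds?

A: C5-H5 breaks and C2-H5 forms. O6-H6 breaks and O8-H6 forms. The reacting atoms make a ring of six at the saddle point. The products are `C=C(C(=O)O)C(N)O` and `C=C(C=O)C(N)O`.

B: What would one expect from that alone?

A: The forecaster reasoned that H5 departs like a hydride and that C5 should turn electron poor as it goes. It reasoned that a second oxygen on C5 would donate a lone pair into that deficiency, so the positive charge should spread over two oxygens. The forecaster thought the acid carbonyl of the product would also be better stabilised than the aldehyde carbonyl. The forecaster judged that the amide side should not tell the two members apart. It expected the hydroxy member to have the lower barrier.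

B: Conventions before any energy, please.

A: For everything below, the level is B3LYP-D3/TZVP in the gas phase and the energies are given in electronic energy, unless something else is named; a barrier is counted from the reactant as the data set optimised it on its own. The energies are the RGD1 data set's own, at B3LYP-D3/TZVP; the set assigned each saddle point to its reaction with a trained classifier and reports no path followed from any of them at a DFT level; bond orders and charges are ours, at B3LYP-D3(BJ)/def2-SVP on the data set's geometries.

B: Then the barriers.

A: On which member: the blind forecast that the hydroxy member would have the lower barrier holds: the barrier in electronic energy at B3LYP-D3/TZVP in the gas phase (above the reactant as the data set optimised it on its own) for the hydrogen member, 71.1 kcal/mol, is higher than that for the hydroxy member, 63.0 kcal/mol. The calculation gives the difference directly: the barrier in electronic energy at B3LYP-D3/TZVP in the gas phase (above the reactant as the data set optimised it on its own) of the hydroxy member lies 8.1 kcal/mol below that of the hydrogen member. On the size of the gap: the blind forecast of 4.0 kcal/mol for the gap by which the hydroxy member would lie below the other, both barriers taken in electronic energy at B3LYP-D3/TZVP in the gas phase (above the reactant as the data set optimised it on its own), came out 4.1 kcal/mol too small.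

B: Now the two saddle points. How are charges defined?

A: Here bond orders are Wiberg bond orders in the IAO basis and charges are IAO charges, at B3LYP-D3(BJ)/def2-SVP on the data set's geometries. The group stands on C5. The bond to ask about next is C5-H5. In the calculation, at the transition state of the hydroxy member, C2-H5 is less advanced than C5-H5, and at the transition state of the hydrogen member, C5-H5 is further along than C2-H5.

B: And the proton, H6?

A: For the one member O6-H6 is further along than C5-H5 at the transition state of the hydroxy member, and O6-H6 and O8-H6 are about equally far along at the transition state of the hydroxy member. For the other O6-H6 is further along than C5-H5 at the transition state of the hydrogen member, and O6-H6 and O8-H6 are about equally far along at the transition state of the hydrogen member.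

B: What is shared between them?

A: The calculation finds that the transition state is late in both members, and the two members are about the same in the mean share of their change in bond order that the four forming and breaking bonds have made, the charge on H6, the charge on O8 and the synchronicity, all at the transition state.

B: What differs, then?

A: The charges around C5. On the carbon itself, the charge on C5 at the transition state of the hydrogen member, 0.16 e, is more negative than that at the transition state of the hydroxy member, 0.45 e. On the hydrogen handed over, the charge on H5 at the transition state of the hydroxy member, -0.14 e, is more negative than that at the transition state of the hydrogen member, -0.08 e. The acceptor carbon shows a charge of 0.40 e on C2 at the transition state of the hydroxy member and a charge of 0.38 e on C2 at the transition state of the hydrogen member.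

B: And the product side?

A: By the calculation, the reaction energy in electronic energy at B3LYP-D3/TZVP in the gas phase (between the molecules of the two sides, each as the data set optimised it on its own) for the hydroxy member, 3.5 kcal/mol, is lower than that for the hydrogen member, 15.2 kcal/mol.

B: That leaves O6. Which charge on O6 goes with the lower barrier?

A: In this pair the lower barrier in electronic energy at B3LYP-D3/TZVP in the gas phase goes with the more negative charge on O6 at the transition state.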